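`C[C:1](=[O:3])[CH:10]=[C:5]=[O:6].C[C:8](c1cccc(Cl)c1)=[O:9]>>C[C:1]1=[CH:10][C:5](=[O:6])[O:9][C@:8](C)(c2cccc(Cl)c2)[O:3]1`

`Cl[C:1]([CH:10]=[C:5]=[O:6])=[O:3].C[C:8](c1cccc(Cl)c1)=[O:9]>>C[C@@:8]1(c2cccc(Cl)c2)[O:3][C:1](Cl)=[CH:10][C:5](=[O:6])[O:9]1`

The pair shown is made of two reactions of a single class: each time, from left to right as drawn, a [4+2] cycloaddition of an alpha-oxoketene with a carbonyl compound to a 1,3-dioxin-4-one.

The ketone is the same in the methyl member and the chloro member: C8 carries a methyl group and a chlorophenyl ring, and O9 is its carbonyl oxygen. Beside it on the left-hand side stands the oxoketene, a short chain in which C5 is doubly bonded to both O6 and C10, and C10 is joined to the carbonyl carbon C1, which holds O3. On the right-hand side of each reaction the two molecules have become one, a six-membered ring with two oxygens in it. Two bonds are new there: O3-C8 and C5-O9. No atom has lost its link to a neighbour; what goes are double bonds. C8-O9 drops to a single bond. O3-C1 drops to a single bond, C10-C5 drops to a single bond, and C1-C10 rises to a double bond.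

The one group changed is the one on C1: a methyl group in the methyl member, a chlorine atom in the chloro member. On both sides of the arrow it sits directly on C1, an atom whose bonds change. On the left-hand side C1 is the carbonyl carbon; on the right-hand side it is a ring carbon, singly bonded to O3 and doubly to C10. The group stands next to O3, one end of the new O3-C8 bond. It is further off from C5-O9, with C10 lying between C1 and C5.

Both reaction energies are defined alike: the difference between the separate, relaxed molecules of the two sides, with the left-hand side subtracted; the reaction energies compared are electronic ones, for the gas phase; the same structures, those optimised at B3LYP-D3(BJ)/def2-SVP, are used at both levels; two reaction energies within 1.0 kcal/mol of each other are too close to call; otherwise the more negative one is named as the lower.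

For the reaction energy at B3LYP-D3(BJ)/def2-SVP the calculation returns -29.4 kcal/mol for the methyl member and -17.5 kcal/mol for the chloro member; the difference comes to 11.9 kcal/mol, and the lower value belongs to the methyl member.

At B3LYP-D3(BJ)/def2-TZVP the reaction energy of the methyl member is -22.0 kcal/mol and that of the chloro member -10.8 kcal/mol: a difference of 11.2 kcal/mol, and the methyl member lies lower.

On paper, the chloro member's reaction forwards and the methyl member's backwards add up to an exchange, whose energy is the chloro member's reaction energy less the methyl member's.

The shifts from B3LYP-D3(BJ)/def2-SVP to B3LYP-D3(BJ)/def2-TZVP are +7.4 kcal/mol (the methyl member) and +6.7 kcal/mol (the chloro member): the difference goes from +11.9 kcal/mol to +11.2 kcal/mol, a change of 0.7 kcal/mol.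

From 470 reactions of this class 828 pairs were formed and counted: 0.5 kcal/mol is the median size of a difference's change, 7.5 kcal/mol that of a reaction energy's shift; in eight pairs out of ten the change is 1.0 kcal/mol or less; for the 555 pairs that can be ranked at B3LYP-D3(BJ)/def2-SVP, the ranking at B3LYP-D3(BJ)/def2-TZVP is the same in 506, reversed in none and too close to call in 49; this pair is one of the pairs counted for the class.

On a further pair from this class, carry the difference at B3LYP-D3(BJ)/def2-SVP over unchanged; eight times out of ten the difference at B3LYP-D3(BJ)/def2-TZVP lies within 1.0 kcal/mol of that; the lower member stays the lower in 506 of 555 pairs that can be ranked; for a single reaction energy the median shift is 7.5 kcal/mol: at least twice a difference's 0.5 kcal/mol; the counts compare one setting with the other and give no verdict on either level.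

This pair: a change of 0.7 kcal/mol in the difference, within the 1.0 kcal/mol that covers eight pairs in ten; the ranking is the same both times: the methyl member lies lower at B3LYP-D3(BJ)/def2-SVP and at B3LYP-D3(BJ)/def2-TZVP.

How often such an estimate holds was counted on some computed cases of the class; for further cases it may hold less often.

The reaction energies are better taken from ωB97M-V/def2-TZVP, which on the same geometries gives -28.9 kcal/mol for the methyl member and -18.9 kcal/mol for the chloro member.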